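The forecaster could see the drawn structures and the bonds that change; it could see no number from the calculation. The reaction as drawn is `C1O[C@H:6]([CH3:7])[C@@H:3]1[OH:1]>>C(O[CH:6]=[CH2:7])[CH:3]=[O:1].[H][H]`.

The four-membered ring of the reactant holds C3, C6, a ring oxygen and a methylene carbon. C6 carries the methyl carbon C7, and C3 carries the hydroxyl oxygen O1. Three bonds break: C7-H7, O1-H1 and C6-C3. One bond forms: H7-H1. C7-C6 rises to a double bond, and C3-O1 rises to a double bond. At the transition state the reacting atoms form a ring of six atoms.

The forecaster reasoned that this loss of dihydrogen should be hard, because two strong bonds to hydrogen would have to go while the new bond between the hydrogens was still short of forming. The forecaster argued that the four-membered ring should help, because C6-C3 should stretch at little cost. It thought the polar O1-H1 bond should also help, since H1 could leave with some protic character toward a hydridic H7. The barrier was expected to sit above ordinary pericyclic values and below that of a dihydrogen loss with no ring to open. The forecaster expected C6-C3 to be substantially stretched and still partly bonded at the transition state, since that bond should give way readily. The two hydrogens should stand between separate and bonded, because each would be only partly transferred. The forecaster judged that the transition state would be central, because the heavy atoms should have moved a fair way and the new bond should be partly formed.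

Now for the calculation, and the height of the climb. Energies are given in electronic energy at B3LYP-D3(BJ)/def2-SVP in the gas phase, unless something else is named, and a barrier is counted from the minimum at the reactant end of the path. The first figure for this path is a barrier of 78.4 kcal/mol in electronic energy above the minimum at the reactant end of the path at M06-2X/def2-TZVP//B3LYP-D3(BJ)/def2-SVP in the gas phase. Next comes a barrier of 79.1 kcal/mol in electronic energy above the minimum at the reactant end of the path at ωB97M-V/def2-TZVP//B3LYP-D3(BJ)/def2-SVP in the gas phase. Then comes a barrier of 69.4 kcal/mol in electronic energy above the minimum at the reactant end of the path at B3LYP-D3(BJ)/def2-SVP in the gas phase. The blind forecast of 62.0 kcal/mol for the barrier in electronic energy above the minimum at the reactant end of the path at B3LYP-D3(BJ)/def2-SVP in the gas phase came out 7.4 kcal/mol too low.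

Turn to the geometry, beginning with the bond that opens the ring. The ring bond comes with C6-C3 at 1.56 Å at the reactant end of the path and C6-C3 at 2.10 Å at the transition state. The forecast of 2.15 Å for C6-C3 came out 0.05 Å too long, which counts as a hit.

The pair of hydrogens has H7-H1 at 0.76 Å at the product end of the path and H7-H1 at 0.91 Å at the transition state. The forecast of 1.05 Å for H7-H1 came out 0.14 Å too long.

The two bonds to hydrogen start from C7-H7 at 1.10 Å at the reactant end of the path and O1-H1 at 0.97 Å. They then stand at C7-H7 at 1.57 Å at the transition state and O1-H1 at 1.37 Å.

Lengths give one view of the saddle point, and bond orders give another. By bond order is meant the Wiberg bond order in the IAO basis, by charge the IAO charge. The new bond shows a bond order of 0.54 for H7-H1 at the transition state. The three breaking bonds show a bond order of 0.33 for C7-H7, a bond order of 0.39 for C6-C3 and a bond order of 0.32 for O1-H1. The two double bonds in the making carry a bond order of 1.49 for C7-C6 and a bond order of 1.52 for C3-O1.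

C7-H7 has covered 66% of the way to its product bond order, and O1-H1 has covered 64% of the way to its product bond order. C7-H7 and O1-H1 are about equally far along at the transition state. H7-H1 has covered 54% of the way to its product bond order at the transition state, and C6-C3 has covered 59% of the way to its product bond order. At the transition state, C6-C3 and H7-H1 are about equally far along. The path has a single stage. The step has a synchronicity of 0.96 at the transition state. On average the four forming and breaking bonds stand at 61% of their change in bond order at the transition state. As for the position of the saddle point along the path, the blind forecast that the transition state would be central does not hold: the transition state is late.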